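In `CC[C:6]#[N+:9][N-:3]c1ccccc1.C[C:1]#[CH:8]>>CC[c:6]1[n:9][n:3](-c2ccccc2)[cH:8][c:1]1C`, two bonds have to be made and none has to be broken outright: C6-C1 forms between the two molecules, and N3-C8 forms at the other end of each. The molecule that supplies C6 and N3 is a neutral chain of three atoms, C6, N9 and N3, drawn with a triple bond from C6 to N9, a formal positive charge on N9 and a formal negative charge on N3. C6 carries an ethyl group, and N3 carries a phenyl group. The other molecule is propyne: its triple bond joins C1, which carries the methyl group, to the terminal carbon C8, which carries a hydrogen. In the product C6-N9 and C1-C8 stand as ring bonds with their triple bonds gone, and the formal charges on N9 and N3 are gone as well. The product is a neutral pyrazole, a ring of five atoms. Each reacting atom now stands in that ring: C6 with its ethyl group, C1 with its methyl group, C8 with its hydrogen and N3 with its phenyl group. The numbers of 33 reactions of our own computing, each, as drawn, a 1,3-dipolar cycloaddition of a nitrile imine to an alkyne, stand together on a card (a summary in numbers, counted over reactions of one class) of this reaction's class; all of them pair a nitrile imine with a terminal alkyne; for each the path counted is the one that bonds the substituted carbon of the alkyne to the carbon end of the dipole; they have 10 to 15 non-hydrogen atoms in all. Energies are electronic energies at ωB97M-V/def2-TZVP//B3LYP-D3(BJ)/def2-SVP in the gas phase; a barrier counts from the separated molecules. From 1.5 kcal/mol to 9.4 kcal/mol run the middle eight tenths of the card's barriers; the median of all is 5.5 kcal/mol. Tried on its own members, each left out in turn, the median of the others misses the calculated barrier by 2.3 kcal/mol on the mean; 52% of these estimates lie within two kcal/mol. Made without this reaction, the estimate is 5.4 kcal/mol. Computed, this reaction's barrier comes to 9.6 kcal/mol. Against the card's middle eight tenths this barrier lies over the span's upper end. At 4.2 kcal/mol too low, the estimate's miss is larger than the card's mean error of 2.3 kcal/mol. At the saddle point, for C6-C1 eight of ten of the card's reactions have 2.32 Å to 2.47 Å, the card estimates 2.36 Å, and the calculation gives 2.32 Å; for N3-C8 eight of ten of the card's reactions have 2.28 Å to 2.45 Å, the card estimates 2.37 Å, and the calculation gives 2.43 Å.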